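Before any number, look at what the drawing itself commits to: `CC[N+:3](=[CH2:6])[O-:1].FC(F)(F)[N:2]=[CH2:9]>>CC[N:3]1[CH2:6][CH2:9][N:2](C(F)(F)F)[O:1]1`. Partner A is `[CH2:6]=[N+:3]([O-:1])CC`, which bears O1, N3 and C6, and partner B is `[CH2:9]=[N:2]C(F)(F)F`, which bears N2 and C9. In partner A, N3 carries the formal positive charge and an ethyl group, O1 carries the formal negative charge, and C6 is a bare methylene end doubly bonded to N3. In partner B, the trifluoromethyl group stands on N2, and C9 is a bare methylene end doubly bonded to N2. The step drawn here, read from left to right, is a 1,3-dipolar cycloaddition of a nitrone to an imine. This way round is computed here as a rival to the other one; whether partners of these two kinds take it in an experiment is not said here.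

What must change? C6-C9 forms and O1-N2 forms. C6-N3 drops to a single bond, and C9-N2 drops to a single bond. The product is a five-membered ring. The drawing fixes the bonds and leaves everything else open. Does the path stop at a resting point between its two ends? Do the two new bonds grow in step, or does one of them run ahead? A careful reader wants those answers from the saddle point itself, which here has the exo shape.

Along the path the bonds change in one stage. Distances come next, and the saddle point has lengths of 1.88 Å for C6-C9 and 2.29 Å for O1-N2 at the transition state. The finished ring has C6-C9 measuring 1.55 Å at the product end of the path and O1-N2 measuring 1.53 Å. Distances alone leave the question of bonding open, and bond orders are needed as well. Bond orders are Wiberg bond orders in the IAO basis and charges are IAO charges, at B3LYP-D3(BJ)/def2-SVP. The saddle point shows a C6-C9 bond order of 0.57 at the transition state and an O1-N2 bond order of 0.26. How far has each new bond come? C6-C9 stands at 58% of its change in bond order, while O1-N2 stands at 29% of its change in bond order. Along the path O1-N2 lags behind C6-C9, and the calculation assigns a synchronicity of 0.66 at the transition state. What remains of the two drawn double bonds? The saddle point has a C6-N3 bond order of 1.24 at the transition state and a C9-N2 bond order of 1.42. Where does this point lie between the two ends? The two forming bonds have made 44% of their change in bond order on average, and this is a central transition state.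

Which partner gives electrons on the way there? Partner A has given up 0.23 e of charge at the transition state, and partner B has taken up 0.23 e of charge at the transition state. On the orbital side, the gap from the HOMO of partner A to the LUMO of partner B at B3LYP-D3(BJ)/def2-SVP, 4.4 eV, is smaller than the gap from the HOMO of partner B to the LUMO of partner A at B3LYP-D3(BJ)/def2-SVP, 7.7 eV.

Now the height of the climb. The level is ωB97M-V/def2-TZVP//B3LYP-D3(BJ)/def2-SVP in the gas phase and the energies are given in enthalpy, unless something else is named; a barrier is counted from the separated molecules. The calculation arrives at a barrier of 14.4 kcal/mol in enthalpy above the separated molecules at ωB97M-V/def2-TZVP//B3LYP-D3(BJ)/def2-SVP in the gas phase. What does it cost to bend each partner into shape, and what comes back from their contact? The 15.5 kcal/mol of electronic energy to distort partner A, the 14.4 kcal/mol of electronic energy to distort partner B and the electronic interaction energy of -23.1 kcal/mol between them add up to the barrier of 6.8 kcal/mol in electronic energy above the separated molecules at B3LYP-D3(BJ)/def2-SVP in the gas phase. And where does the step end? The path closes with a reaction energy in enthalpy between the separate, relaxed molecules of the two sides at ωB97M-V/def2-TZVP//B3LYP-D3(BJ)/def2-SVP in the gas phase that comes to 0.2 kcal/mol.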